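The ring where the bonds change, in `COC(=O)[C:8]1([Se@@:7](C)=[O:2])CC[CH2:1]1>>COC(=O)[C:8]1=[CH:1]CC1.C[Se:7][OH:2]`, has five atoms at the saddle point: H1, O2, Se7, C8 and C1.

Reading the drawing: C8 is a ring carbon carrying the ester group and the selenium atom Se7, and Se7 bears a methyl group and the oxygen O2. C1 is the ring neighbour of C8 and holds H1. The carbon ring has four members on both sides of the arrow and stays closed. H1 has to leave C1 and end up on O2: H1-C1 breaks and H1-O2 forms. C8-Se7 breaks as well. C1-C8 rises to a double bond in `COC(=O)C1=CCC1`, and Se7-O2 drops to a single bond in `C[Se]O`. So one species goes in and two come out.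

The step drawn here, read from left to right, is a selenoxide syn elimination.

The saddle point and the minima on both sides were optimised at B3LYP-D3(BJ)/def2-SVP in the gas phase; each further level in these notes is a single point on those structures. What stays open: how high is the barrier at each level, and how far does it differ from the geometry's own level? And what does the reaction energy come to at each? Energies are given in electronic energy at B3LYP-D3(BJ)/def2-SVP in the gas phase and a barrier is counted from the reactant at its lowest located minimum, unless something else is named.

Shifts first. Same functional, another basis set: set against B3LYP-D3(BJ)/def2-SVP, B3LYP-D3(BJ)/6-31G(d)//B3LYP-D3(BJ)/def2-SVP raises the barrier, counted from the reactant at its lowest located minimum, by 2.4 kcal/mol; both barriers are in electronic energy in the gas phase. Same functional, a third basis set: set against B3LYP-D3(BJ)/def2-SVP, B3LYP-D3(BJ)/def2-TZVP//B3LYP-D3(BJ)/def2-SVP raises the barrier, counted from the reactant at its lowest located minimum, by 3.0 kcal/mol; both barriers are in electronic energy in the gas phase. Now the other way round, same basis set, another functional: set against B3LYP-D3(BJ)/def2-SVP, ωB97X-D/def2-SVP//B3LYP-D3(BJ)/def2-SVP raises the barrier, counted from the reactant at its lowest located minimum, by 6.0 kcal/mol; both barriers are in electronic energy in the gas phase. Last, another functional and another basis set at once: set against B3LYP-D3(BJ)/def2-SVP, ωB97M-V/def2-TZVP//B3LYP-D3(BJ)/def2-SVP raises the barrier, counted from the reactant at its lowest located minimum, by 9.7 kcal/mol; both barriers are in electronic energy in the gas phase.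

Now the barriers themselves, in the same order. The geometry's own level has a 17.4 kcal/mol barrier at B3LYP-D3(BJ)/def2-SVP in the gas phase, in electronic energy, above the reactant at its lowest located minimum. With the first swap of basis set comes a 19.8 kcal/mol barrier at B3LYP-D3(BJ)/6-31G(d)//B3LYP-D3(BJ)/def2-SVP in the gas phase, in electronic energy, above the reactant at its lowest located minimum. A further level on that basis set belongs beside it, an 18.4 kcal/mol barrier at B3LYP/6-31G(d)//B3LYP-D3(BJ)/def2-SVP in the gas phase, in electronic energy, above the reactant at its lowest located minimum. The third basis set brings a 20.4 kcal/mol barrier at B3LYP-D3(BJ)/def2-TZVP//B3LYP-D3(BJ)/def2-SVP in the gas phase, in electronic energy, above the reactant at its lowest located minimum. Changing the functional brings a 23.4 kcal/mol barrier at ωB97X-D/def2-SVP//B3LYP-D3(BJ)/def2-SVP in the gas phase, in electronic energy, above the reactant at its lowest located minimum, and changing functional and basis set brings a 27.1 kcal/mol barrier at ωB97M-V/def2-TZVP//B3LYP-D3(BJ)/def2-SVP in the gas phase, in electronic energy, above the reactant at its lowest located minimum.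

Now the reaction energies, same order again. For the geometry's own level the calculation has a 7.3 kcal/mol reaction energy at B3LYP-D3(BJ)/def2-SVP in the gas phase, in electronic energy, between the separate, relaxed molecules of the two sides. The swap of basis set carries a 9.6 kcal/mol reaction energy at B3LYP-D3(BJ)/6-31G(d)//B3LYP-D3(BJ)/def2-SVP in the gas phase, in electronic energy, between the separate, relaxed molecules of the two sides, with a -0.3 kcal/mol reaction energy at B3LYP/6-31G(d)//B3LYP-D3(BJ)/def2-SVP in the gas phase, in electronic energy, between the separate, relaxed molecules of the two sides beside it. The third basis set carries a 6.6 kcal/mol reaction energy at B3LYP-D3(BJ)/def2-TZVP//B3LYP-D3(BJ)/def2-SVP in the gas phase, in electronic energy, between the separate, relaxed molecules of the two sides. Last come a 5.9 kcal/mol reaction energy at ωB97X-D/def2-SVP//B3LYP-D3(BJ)/def2-SVP in the gas phase, in electronic energy, between the separate, relaxed molecules of the two sides and a 6.4 kcal/mol reaction energy at ωB97M-V/def2-TZVP//B3LYP-D3(BJ)/def2-SVP in the gas phase, in electronic energy, between the separate, relaxed molecules of the two sides.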